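`C[C:2](c1coc(C2=CN3CCC2CC3)c1)=[O:6].[IrH+:5]1<-2<-3<-4<-5(<-[NH:1](C)CC[O:7]1)<-[cH]1[cH]5[cH]2[cH-]4[cH]31`

On both sides of the step the iridium keeps its ring ligand and the chelate built from N1 and O7, whose methyl group and carbon chain stay in place, and the organic partner keeps its furan ring and the bridged bicyclic amine attached to that ring. The step reads `C[C:2](c1coc(C2=CN3CCC2CC3)c1)=[O:6].[IrH+:5]1<-2<-3<-4<-5(<-[NH:1](C)CC[O:7]1)<-[cH]1[cH]5[cH]2[cH-]4[cH]31>>C[C@@H:2](c1coc(C2=CN3CCC2CC3)c1)[OH:6].[Ir+:5]1<-2<-3<-4<-5([O:7]CC[N:1]1C)<-[cH-]1[cH]2[cH]5[cH]3[cH]41`. The step is the reduction of a carbonyl group by an iridium hydride and the amine bound beside it. The whole is neutral, as the charges drawn on the metal and on its ring cancel. A neural network potential named OrbMol v2 gave the energies and geometries. In the starting complex Ir5 carries cyclopentadienyl and an amino alkoxide. The chelate forms a ring through Ir5, N1, the carbon chain and O7, with the methyl group on N1. The hydrogen H5 sits on the metal as a hydride, and H1 sits on N1 as an amine proton. On the organic partner, C2 is a ketone carbon bearing a methyl group and the furan ring, with O6 as its carbonyl oxygen. The alkene in the bicyclic amine and the tertiary nitrogen at its bridgehead take no part in the drawn changes. The product side pairs a secondary alcohol, with C2 as a stereocentre, and an iridium amido alkoxide complex. As the drawing has it, C2-H5 and O6-H1 form while Ir5-H5 and N1-H1 break. The drawing leaves several matters open. Do the organic partner and the metal fragment stay together as a unit, or do they part? How do the partners lie against each other in space? The two drawn molecules form one complex at the start and at the end. In the arrangement computed, the aromatic ring on C2 faces the ring ligand of Ir5. How far has each bond travelled at each point, and does one hydrogen lead the other? At the start Ir5-H5 is 1.59 Å, at the transition state 1.97 Å. At the start N1-H1 is 1.02 Å, at the saddle point 1.15 Å. The hydride still bridges metal and carbon at the saddle point, nearer to carbon, while the proton is on the move. At the transition state the angle Ir5-H5-C2 comes to 149°. C2-H5 goes from 1.22 Å at the saddle to 1.10 Å at the end. At the end O6-H1 stands at 0.98 Å. No length is given for O6-H1 at the saddle, where the method is less certain. What happens meanwhile in the carbonyl group and in the chelate? O6-C2 moves from 1.22 Å at the start to 1.33 Å at the saddle and to 1.42 Å at the end. Ir5-N1 stands at 2.09 Å at the saddle, against 2.14 Å at the start and 1.94 Å at the end. Ir5-O7 reads 1.98 Å at the saddle point, against 2.05 Å at the start and 1.97 Å at the end. How much energy does the passage take, and where does the product complex lie against the start? OrbMol v2 was fitted to ωB97M-V/def2-TZVPD, and a small network trained at that level on similar steps corrected its electronic energies. Zero-point energy is not part of the electronic energies, while a hydrogen moves in this step. Barriers count from the starting minimum, in gas-phase electronic energy. The passage involves a climb of 24.7 kcal/mol to the saddle point. The start is one located arrangement of the partners, in one conformer, which need not be the lowest. The second minimum sits 6.2 kcal/mol above the first. Only this step of the cycle was calculated.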